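Read off the drawing of `C[C:9](C)=[C:4]=O.c1csc([C:5]#[CH:8])c1>>C[C:9]1(C)[C:4](=O)[C:5](c2cccs2)=[CH:8]1`, two methyl groups sit on C9 and a thiophene ring sits on C5, while C8 bears one hydrogen and C4 bears the oxygen. As drawn, from left to right, this step is a [2+2] cycloaddition of a ketene with an alkyne to a cyclobutenone.

What are the two molecules? `C[C:9](C)=[C:4]=O` is a ketene, with C4 as its central carbon, double-bonded to the oxygen on one side and to C9 on the other. `[CH:8]#[C:5]c1cccs1` is a terminal alkyne, with C5 and C8 sharing the triple bond; the ring on C5 is joined through its carbon next to sulfur.

Which bonds are new? Two bonds form. C9-C8 forms between the outer carbon of the ketene and the hydrogen-bearing carbon of the alkyne. C4-C5 forms between the central carbon of the ketene and the other alkyne carbon.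

What becomes of the old multiple bonds? C9-C4, drawn double in the ketene, drops to a single bond. C5-C8, drawn triple in the alkyne, drops to a double bond.

What ring results? The ring of `C[C:9]1(C)[CH:8]=[C:5](c2cccs2)[C:4]1=O` has four members: C9 is bonded to C4, C4 to C5, C5 to C8, and C8 to C9.

A solvent model enters by single points alone, on the geometries optimised in the gas phase; the zero of every barrier is the separated molecules; every barrier here is an electronic energy at B3LYP-D3(BJ)/def2-SVP.

This step's barrier is 22.9 kcal/mol in the gas phase and 21.2 kcal/mol in a conductor-like polarizable continuum model of acetonitrile; that makes a shift of -1.7 kcal/mol.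

With 80 steps of this class counted, the median of the shifts is -1.7 kcal/mol, and -3.2 kcal/mol to -0.4 kcal/mol is the span of eight in ten; this step, itself counted, lies within that span.

Should a further step of the class come up, the estimate of the barrier in the conductor-like model of acetonitrile is the value in the gas phase less 1.7 kcal/mol; the margin that goes with the estimate is 1.5 kcal/mol (so far does the span reach from its median); what the margin covers is the shift's spread among the counted steps, not a model's error; with 1.5 kcal/mol of margin on 1.7 kcal/mol, eight cases of ten share the sign of the shift, while its size runs from -3.2 kcal/mol to -0.4 kcal/mol.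

Put to this step, the rule gives 22.9 kcal/mol less 1.7 kcal/mol, or 21.2 kcal/mol: to the tenth the barrier computed in the conductor-like model of acetonitrile; without the 1.7 kcal/mol of the rule the gap is 1.7 kcal/mol.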